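Notes to self: start by reading the groups off `O=C(C(F)(F)F)[C:3]([CH2:2][O:1][CH:4]=[CH2:8])=[CH2:5]>>O=C(C(F)(F)F)[C:3](=[CH2:2])[CH2:5][CH2:8][CH:4]=[O:1]`. C3 carries the trifluoromethyl ketone group and a double bond to the methylene end C5. Its other neighbour is the methylene C2, which is joined to O1. O1 in turn carries a vinyl group, C4 with the methylene end C8. Apart from the ketone group, the reacting atoms carry only hydrogens.

So C8-C5 forms and O1-C2 breaks. C4-O1 rises to a double bond and C2-C3 rises to a double bond, while C8-C4 drops to a single bond and C3-C5 drops to a single bond. The ketone group stays on C3.

The step drawn here, read from left to right, is a Claisen-type [3,3]-sigmatropic rearrangement of an allyl vinyl or allyl aryl ether, sulfide or amine.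

At the transition state the reacting atoms form a ring of six atoms, in a chair shape.

The forecaster reasoned that a conjugated acyl group on C3 should lower the barrier of the plain allyl vinyl ether by stabilising the delocalised transition state. It reasoned that the electron-poor trifluoromethyl ketone would add slightly to this effect. For the overall energy, the forecaster expected the trade of a carbon-oxygen single bond and a carbon-carbon pi bond for a carbon-oxygen pi bond and a carbon-carbon sigma bond to make the step run downhill. The forecaster expected that the enone conjugation of the reactant would take a little off that, mistakenly treating this conjugation as lost, though the product is a conjugated enone too.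

Now for numbers: the level is ωB97M-V/def2-TZVP//B3LYP-D3(BJ)/def2-SVP in the gas phase and the energies are given in electronic energy, unless something else is named; a barrier is counted from the reactant at its lowest located minimum.

The calculation finds a 29.0 kcal/mol barrier in electronic energy above the reactant at its lowest located minimum at ωB97M-V/def2-TZVP//B3LYP-D3(BJ)/def2-SVP in the gas phase. The blind forecast of 27.0 kcal/mol for the barrier in electronic energy above the reactant at its lowest located minimum at ωB97M-V/def2-TZVP//B3LYP-D3(BJ)/def2-SVP in the gas phase was 2.0 kcal/mol too low, which counts as a hit.

Now up the ladder of energy kinds. Zero-point correction comes first, with a 28.2 kcal/mol barrier in electronic energy with zero-point energy above the reactant at its lowest located minimum at ωB97M-V/def2-TZVP//B3LYP-D3(BJ)/def2-SVP in the gas phase. Next stands a 27.6 kcal/mol barrier in enthalpy above the reactant at its lowest located minimum at ωB97M-V/def2-TZVP//B3LYP-D3(BJ)/def2-SVP in the gas phase. Then comes a 29.6 kcal/mol barrier in free energy (harmonic, 1 atm) above the reactant at its lowest located minimum at ωB97M-V/def2-TZVP//B3LYP-D3(BJ)/def2-SVP in the gas phase.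

The treatment of low modes after Grimme gives each vibration an entropy between that of a harmonic oscillator and that of a free rotor, closer to the rotor the softer the vibration, while zero-point energy and enthalpy stay harmonic. With it the calculation has a 29.1 kcal/mol barrier in free energy (low modes after Grimme, 1 atm) above the reactant at its lowest located minimum at ωB97M-V/def2-TZVP//B3LYP-D3(BJ)/def2-SVP in the gas phase.

Last on the ladder is the standard state. Here the two treatments give a 29.6 kcal/mol barrier in free energy (harmonic, 1 M) above the reactant at its lowest located minimum at ωB97M-V/def2-TZVP//B3LYP-D3(BJ)/def2-SVP in the gas phase and a 29.1 kcal/mol barrier in free energy (low modes after Grimme, 1 M) above the reactant at its lowest located minimum at ωB97M-V/def2-TZVP//B3LYP-D3(BJ)/def2-SVP in the gas phase.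

Where does the count start? Everything so far counts from the reactant at its lowest located minimum. The minimum at the reactant end of the path is a starting point of its own, and from there the climb comes out as a 25.3 kcal/mol barrier in electronic energy above the minimum at the reactant end of the path at ωB97M-V/def2-TZVP//B3LYP-D3(BJ)/def2-SVP in the gas phase.

Now where the step leads. The step has a -18.6 kcal/mol reaction energy in electronic energy between the separate, relaxed molecules of the two sides at ωB97M-V/def2-TZVP//B3LYP-D3(BJ)/def2-SVP in the gas phase. The blind forecast of -19.0 kcal/mol for the reaction energy in electronic energy between the separate, relaxed molecules of the two sides at ωB97M-V/def2-TZVP//B3LYP-D3(BJ)/def2-SVP in the gas phase was 0.4 kcal/mol too low, which counts as a hit. The path ends with a -17.5 kcal/mol reaction energy in electronic energy between the minima at the two ends of the path at ωB97M-V/def2-TZVP//B3LYP-D3(BJ)/def2-SVP in the gas phase. The calculation also has a -17.7 kcal/mol reaction energy in electronic energy between the minima at the two ends of the path at B3LYP-D3(BJ)/def2-SVP in the gas phase.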